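As drawn in `CC(C)O[C:1]1=[CH:3][CH2:8][S:5](=O)(=O)[C@@H:7]1C>>CC(C)O/[C:1]([CH:3]=[CH2:8])=[CH:7]/C.O=[S:5]=O`, a methyl group and one hydrogen sit on C7, a stereocentre, and an isopropoxy group sits on the neighbouring ring carbon C1. C8 is a methylene carrying no substituent, and C3 next to it carries one hydrogen. The reactant is a five-membered ring of C1, C3, C8, S5 and C7, with its one carbon-carbon double bond between C1 and C3 and with S5 a sulfone sulfur bearing two oxygens. The reaction removes that sulfur from the ring: C8-S5 and C7-S5 break, and S5 departs with its two oxygens as sulfur dioxide. No new bond joins atoms that were apart. Within the carbon chain that remains, C8-C3 rises to a double bond, C1-C7 rises to a double bond, and C3-C1 drops to a single bond. The organic product is an open-chain diene, with C8 a terminal methylene and C7 a double-bond carbon that has ceased to be a stereocentre.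

This reaction's class has a card (the numbers of one class's reactions, counted together), which rests on 36 reactions of our own computing; each is, as drawn, a cheletropic loss of sulfur dioxide from a 3-sulfolene to a diene; these reactions all start from a 2-methyl-3-sulfolene with a group at position 3, or a 2-phenyl-3-sulfolene with a group at position 3 or 4; of each the card counts the path that forms the new stereogenic double bond in the (E) form. The level is ωB97M-V/def2-TZVP//B3LYP-D3(BJ)/def2-SVP in the gas phase, the energies are electronic, and a barrier counts from the minimum at the reactant end of the path. The barriers on the card centre on a median of 36.9 kcal/mol and, for eight of ten, stay between 29.6 kcal/mol and 38.4 kcal/mol. As an estimate for a member left out, the median of the others has a mean absolute error of 2.7 kcal/mol; for 53% of the members it lies within two kcal/mol. For this reaction the estimate, the median of the other members, is 36.9 kcal/mol. 37.3 kcal/mol is the barrier from this reaction's own calculation. This reaction's barrier falls inside the span of eight of ten of the card's barriers. The estimate missed by 0.4 kcal/mol, too low; that is smaller than the card's mean error of 2.7 kcal/mol. For the two breaking bonds the card keeps two counts: one of the shorter and one of the longer in each reaction; at the saddle point, for the shorter breaking bond (C7-S5 here) the card's middle eight tenths run from 2.13 Å to 2.29 Å, the card's estimate is 2.22 Å, the calculated length 2.12 Å; for the longer breaking bond (C8-S5 here) the card's middle eight tenths run from 2.41 Å to 2.49 Å, the card's estimate is 2.44 Å, the calculated length 2.49 Å.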